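Notes on the pyrone step. In the pyrone `O=c1o[cH:9][cH:1][cH:7][cH:2]1`, C9 carries the ring oxygen and C2 sits next to the ring carbonyl carbon. C1 and C7 link those two ends. In the alkene `CO/[CH:6]=[CH:4]/C=O`, C6 carries the methoxy group and C4 carries the aldehyde group. Written out in full, the step is `O=c1o[cH:9][cH:1][cH:7][cH:2]1.CO/[CH:6]=[CH:4]/C=O>>CO[C@H:6]1[C@H:9]2OC(=O)[C@H:2]([CH:7]=[CH:1]2)[C@@H:4]1C=O`. The step drawn here, read from left to right, is a Diels-Alder reaction of a 2-pyrone with an alkene. Two bonds form, C2-C4 and C9-C6. C4-C6, C9-C1 and C2-C7 drop to single bonds, and C7-C1 rises to a double bond in the drawn product.

What should one expect from the drawing alone? The forecaster reasoned that the ring oxygen pushes density along the chain toward C2. It reasoned that C2 should be the nucleophilic end of the pyrone and C9 the electrophilic end. The forecaster expected the methoxy group to feed density into C4 and to leave C6 as the acceptor end. Joining the nucleophilic ends C2 and C4 is a mismatch, but the forecaster mistook it for a polar match that should bring C2-C4 along first, with C9-C6 trailing. The forecaster reasoned that the pyrone must give up the stabilisation of its ring, and that carbonyl groups at the reacting carbons would deactivate both partners, though this last premise is partly mistaken: a carbonyl group deactivates whichever partner donates electrons, but activates the one that accepts them. It expected the push-pull alkene to hold the barrier back from an extreme value. The transition state should sit roughly midway along the path. The forecaster pictured a single saddle and one continuous stage with no intermediate shoulder.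

Conventions for the calculation from here on: energies are given in electronic energy at B3LYP-D3(BJ)/def2-SVP in the gas phase and a barrier is counted from the complex of the two partners, unless something else is named. One more convention: the bond orders are of Wiberg's kind, in the IAO basis.

Look at C2-C4 and C9-C6 here: the point at 2% of the stretch of the path in which the bonds change has an electronic energy at B3LYP-D3(BJ)/def2-SVP in the gas phase of 11.1 kcal/mol above the complex of the two partners, with 2.74 Å for C2-C4 (bond order 0.04), 2.49 Å for C9-C6 (0.08).

Where does the transition state lie? The transition state is reached at 46% of the stretch of the path in which the bonds change. The blind forecast that the transition state would be central holds: judged by how far the bond changes have come at the transition state, 45% on average (under 40% early, over 60% late), the transition state is central; the per cent of the stretch says where it lies on the way, which is another measure.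

How high is it? The calculation gives a 31.7 kcal/mol barrier above the complex of the two partners, in electronic energy at ωB97M-V/def2-TZVP//B3LYP-D3(BJ)/def2-SVP in the gas phase. The saddle on the path itself carries a 30.3 kcal/mol barrier above the complex of the two partners, in electronic energy at B3LYP-D3(BJ)/def2-SVP in the gas phase. The blind forecast of 20.0 kcal/mol for the barrier in electronic energy above the complex of the two partners at B3LYP-D3(BJ)/def2-SVP in the gas phase came out 10.3 kcal/mol too low.

Do C2-C4 and C9-C6 change together or one after the other? The blind forecast that C2-C4 would change before C9-C6 along the path does not hold: along the path C2-C4 lags behind C9-C6. Bond by bond, C9-C6 has made half of its change by 42% of the stretch of the path in which the bonds change, and C2-C4 has made half of its change by 59% of that stretch.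

And the number of stages? The blind forecast that the path would run in one stage holds: the path has a single stage.

Now C2-C4 and C9-C6 once more: the point at 74% of the stretch of the path in which the bonds change has an electronic energy at B3LYP-D3(BJ)/def2-SVP in the gas phase of 20.9 kcal/mol above the complex of the two partners, with 2.07 Å for C2-C4 (bond order 0.63), 1.61 Å for C9-C6 (0.87).

Then from the point at 74% of that stretch the energy has 22.9 kcal/mol yet to fall to the minimum at the product end of the path. Overall the calculation gives a reaction energy that comes to -2.0 kcal/mol between the minima at the two ends of the path, in electronic energy at B3LYP-D3(BJ)/def2-SVP in the gas phase. With the geometries unchanged, a better level, ωB97M-V/def2-TZVP, gives this step a reaction energy of -10.6 kcal/mol.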